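I start from the drawing: `C[Si](C)(C)[c:6]1[cH:7][cH:8]oc(=O)[cH:2]1.FC(F)[C:5]#[CH:1]>>C[Si](C)(C)[C:6]1=[CH:7][C@H:8]2OC(=O)[C@@H:2]1[C:5](C(F)F)=[CH:1]2`. The trimethylsilyl group sits on C6, right next to C2. C2 is also bonded to the carbonyl carbon of the lactone, and C8 is bonded to the ring oxygen. On the alkyne, the difluoromethyl group sits on C5. C1 holds only a hydrogen. I commit to the bonds. C2-C5 forms and C8-C1 forms. C6-C7 rises to a double bond, C2-C6 and C7-C8 drop to single bonds, and C1-C5 drops from a triple to a double bond. The ester bridge stays in place. The step drawn here, read from left to right, is a Diels-Alder reaction of a 2-pyrone with an alkyne.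

How high is the climb? The forecaster thought the conjugated lactone ring would resist giving up its delocalization. It reasoned that this reluctance would raise the barrier. It reasoned that the same reluctance would reduce the energy released. The forecaster judged an electron-poor diene and a weakly activated alkyne to be a mismatch. That mismatch should push the barrier up further. An alkyne should release more energy than an alkene. The forecaster expected the bridged bicyclic skeleton to eat into that gain.

I want an energy now. Unless something else is named, an energy here is an electronic energy at ωB97M-V/def2-TZVP on geometries from B3LYP-D3(BJ)/def2-SVP in the gas phase, and a barrier is counted from the separated molecules. For this step the calculation arrives at a barrier of 18.3 kcal/mol in electronic energy above the separated molecules at ωB97M-V/def2-TZVP//B3LYP-D3(BJ)/def2-SVP in the gas phase. The blind forecast of 27.0 kcal/mol for the barrier in electronic energy above the separated molecules at ωB97M-V/def2-TZVP//B3LYP-D3(BJ)/def2-SVP in the gas phase lies 8.7 kcal/mol over the calculated value.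

Now the zero. So far I have counted from the separated molecules. The two partners also form a complex, and I can count from that minimum. I move the zero there and get a barrier of 25.0 kcal/mol in electronic energy above the complex of the two partners at ωB97M-V/def2-TZVP//B3LYP-D3(BJ)/def2-SVP in the gas phase.

I still want to know how far apart the two zeros lie on the geometry's own footing. Counted from the complex of the two partners the barrier in electronic energy at B3LYP-D3(BJ)/def2-SVP in the gas phase is 10.2 kcal/mol higher than counted from the separated molecules. Keep basis-set superposition in mind: with a double-zeta basis, partners that sit close use each other's basis functions, so the complex and the saddle point both come out a few kcal/mol too low relative to the separated molecules.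

Next I keep every structure as it is and change only the method. With the saddle point and the minima on both sides kept as optimised at B3LYP-D3(BJ)/def2-SVP, the barrier in electronic energy above the separated molecules in the gas phase comes to 12.4 kcal/mol at B3LYP-D3(BJ)/def2-SVP, 17.7 kcal/mol at B3LYP-D3(BJ)/def2-TZVP, 14.6 kcal/mol at PBE0-D3(BJ)/def2-TZVP and 18.3 kcal/mol at ωB97M-V/def2-TZVP. I take the shifts one at a time. Going from B3LYP-D3(BJ)/def2-SVP to B3LYP-D3(BJ)/def2-TZVP//B3LYP-D3(BJ)/def2-SVP, in electronic energy in the gas phase, raises the barrier, counted from the separated molecules, by 5.3 kcal/mol. Next, going from B3LYP-D3(BJ)/def2-SVP to PBE0-D3(BJ)/def2-TZVP//B3LYP-D3(BJ)/def2-SVP, in electronic energy in the gas phase, raises the barrier, counted from the separated molecules, by 2.2 kcal/mol.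

Where does the step lead? The path ends with a reaction energy of -40.8 kcal/mol in electronic energy between the minima at the two ends of the path at ωB97M-V/def2-TZVP//B3LYP-D3(BJ)/def2-SVP in the gas phase. The same two minima give a reaction energy of -36.5 kcal/mol in electronic energy between the minima at the two ends of the path at B3LYP-D3(BJ)/def2-SVP in the gas phase. The separate molecules give a reaction energy of -47.5 kcal/mol in electronic energy between the separate, relaxed molecules of the two sides at ωB97M-V/def2-TZVP//B3LYP-D3(BJ)/def2-SVP in the gas phase. The blind forecast of -26.0 kcal/mol for the reaction energy in electronic energy between the separate, relaxed molecules of the two sides at ωB97M-V/def2-TZVP//B3LYP-D3(BJ)/def2-SVP in the gas phase lies 21.5 kcal/mol over the calculated value.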